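In `O=[S@:9]1[CH2:8][C:7](c2ccccc2F)=[CH:2][CH2:5][O:4]1>>O=[S:9]=[O:4].Fc1ccccc1[C:7](=[CH2:8])[CH:2]=[CH2:5]`, the six-membered ring on the left is built from S9, C8, C7, C2, C5 and O4, and O4 is bonded back to S9. S9 carries an exocyclic oxygen besides its two ring neighbours, the methylene carbon C8 and the ring oxygen O4. O4 is bonded on its other side to a second methylene carbon, C5. The fluorophenyl group stands on C7, the neighbour of C8, and C7 is joined by the ring double bond to C2, which bears one hydrogen and is the neighbour of C5. The fluorine stands on the phenyl ring at the carbon next to the one bonded to C7. On the right stand two species, sulfur dioxide and the diene. The step drawn here, read from left to right, is a retro-hetero-Diels-Alder loss of sulfur dioxide from a sultine to a diene. Two bonds break: C8-S9 and C5-O4. C8-C7 and C2-C5 each rise to a double bond, and C7-C2 drops to a single bond. O4-S9 rises to a double bond. S9 thus leaves with both of its oxygens as sulfur dioxide, and the four carbons C8, C7, C2 and C5 stay linked as a chain that carries the fluorophenyl group on C7.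

From here on, energies are given in electronic energy at B3LYP-D3(BJ)/def2-SVP in the gas phase, unless something else is named, and a barrier is counted from the minimum at the reactant end of the path. The transition state computed for this step is the exo one; the endo one lies lower in energy. For the two breaking bonds, the bond orders are of Wiberg's kind, in the IAO basis. The path runs in one stage. The bonds to watch along it are C8-S9 and C5-O4, both in the ring of the reactant: at 1% of the stretch of the path in which the bonds change the electronic energy at B3LYP-D3(BJ)/def2-SVP in the gas phase is 3.2 kcal/mol above the minimum at the reactant end of the path, with C8-S9 at 2.00 Å (bond order 0.75), C5-O4 at 1.47 Å (0.90). Where does the transition state lie? The transition state comes at 38% of the stretch of the path in which the bonds change. What lengths and bond orders do C8-S9 and C5-O4 have at that point? At 38% of the stretch of the path in which the bonds change the electronic energy at B3LYP-D3(BJ)/def2-SVP in the gas phase is 19.0 kcal/mol above the minimum at the reactant end of the path, with C8-S9 at 2.26 Å (bond order 0.43), C5-O4 at 2.00 Å (0.37). How high is the barrier? The calculation gives a barrier in electronic energy above the minimum at the reactant end of the path at B3LYP-D3(BJ)/def2-SVP in the gas phase that comes to 19.0 kcal/mol. Beside it stands a barrier in electronic energy above the minimum at the reactant end of the path at ωB97M-V/def2-TZVP//B3LYP-D3(BJ)/def2-SVP in the gas phase that comes to 24.0 kcal/mol. How far have the bond changes come at the transition state? Judged by how far the bond changes have come at the transition state, 55% on average (under 40% early, over 60% late), the transition state is central; the per cent of the stretch says where it lies on the way, which is another measure. Then C8-S9 and C5-O4 are read again: at 97% of the stretch of the path in which the bonds change the electronic energy at B3LYP-D3(BJ)/def2-SVP in the gas phase is 10.0 kcal/mol above the minimum at the reactant end of the path, with C8-S9 at 2.77 Å (bond order 0.10), C5-O4 at 2.75 Å (0.03). The point at 97% of that stretch is not the path's end: its energy stands 3.4 kcal/mol above the minimum at the product end of the path. The step has a reaction energy of 6.6 kcal/mol in electronic energy between the minima at the two ends of the path at B3LYP-D3(BJ)/def2-SVP in the gas phase.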